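`[CH:4]#[N+:3][NH-:5].C[Si](C)(C)[C:6]#[CH:1]`

Take C4-C6 and N5-C1, the two bonds that have to be made in `[CH:4]#[N+:3][NH-:5].C[Si](C)(C)[C:6]#[CH:1]>>C[Si](C)(C)[c:6]1[cH:4][n:3][nH:5][cH:1]1`. The step drawn here, read from left to right, is a 1,3-dipolar cycloaddition of a nitrile imine to an alkyne. And what has to be broken? No pair of atoms comes apart as drawn; C4-N3 and C6-C1 each drop from a triple to a double bond. What does the nitrile imine look like, atom by atom? You have C4 carrying one hydrogen, N3 carrying the formal plus charge, and N5 carrying the formal minus charge and one hydrogen. What do you see on the alkyne? A trimethylsilyl group stands on C6, bonded through its silicon, and one hydrogen stands on C1. The product is a neutral five-membered ring, and the formal charges on N3 and N5 are gone. A solvent model enters by single points alone, on the geometries optimised in the gas phase; one level serves throughout, B3LYP-D3(BJ)/def2-SVP, and the energies are electronic; barriers are heights above the separated molecules. This step has a barrier of 4.6 kcal/mol in the gas phase and one of 6.8 kcal/mol in a conductor-like polarizable continuum model of acetonitrile, and the shift is +2.2 kcal/mol. With 341 steps of this class counted, the same change of medium shifts the barrier by +2.1 kcal/mol in the median, and by +1.3 kcal/mol to +3.1 kcal/mol in eight of ten; this step is one of the counted; it lies within that span. Should a further step of the class come up, the class's rule gives that step's barrier in the conductor-like model of acetonitrile as the one in the gas phase plus 2.1 kcal/mol, the margin being 1.0 kcal/mol, the farthest that the span runs from its median; the margin is on the shift alone, not on how true the continuum model is. For the step at hand, 4.6 kcal/mol plus 2.1 kcal/mol gives 6.7 kcal/mol; computed in the conductor-like model of acetonitrile, the barrier is 6.8 kcal/mol; the gap, 0.1 kcal/mol, lies inside the margin; the barrier in the gas phase, left as it is, lies 2.2 kcal/mol from the value computed in the conductor-like model of acetonitrile.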